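The bonds to account for in `C[Si](C)(C)[C:9]1=[CH:3][C@H:7]2[N:11]=[N:6][C@:8]1(C)[N:10]=[N:2]2>>C[Si](C)(C)[c:9]1[c:8](C)[n:6][n:11][cH:7][cH:3]1.[N:2]#[N:10]` are C8-N10 and N2-C7, and both break. As drawn, from left to right, this step is a retro-Diels-Alder loss of dinitrogen from the bicyclic adduct of an azine and an alkyne. The starting molecule has C7 and C8 as its bridgeheads, joined by three bridges of two atoms each: C3 and C9, linked by a carbon-carbon double bond; N11 and N6, linked by a nitrogen-nitrogen double bond; and N2 and N10, linked by a second nitrogen-nitrogen double bond. C7 carries a hydrogen and is bonded to C3, N11 and N2. C8 carries a methyl group and is bonded to C9, N6 and N10. C9 carries the trimethylsilyl group, and C3 carries a hydrogen. The N2 and N10 bridge leaves as dinitrogen, and N10-N2 rises to a triple bond. The other product is a pyridazine, a six-membered ring of C9, C3, C7, N11, N6 and C8, in which C7 bears a hydrogen and C8 a methyl group, each now bonded to two ring atoms. Barriers from the reactant at its lowest located minimum, in electronic energy, in the gas phase, on geometries optimised at B3LYP-D3(BJ)/def2-SVP. This step's barrier is 1.3 kcal/mol at B3LYP-D3(BJ)/def2-SVP and 2.1 kcal/mol at ωB97M-V/def2-TZVP: it moves by +0.8 kcal/mol. In its class the 54 steps computed alike have a median move of +0.9 kcal/mol; eight of ten are found in the span from +0.7 kcal/mol to +1.1 kcal/mol: this step lies inside that span. For a next step computed alike, put the ωB97M-V/def2-TZVP barrier at the B3LYP-D3(BJ)/def2-SVP barrier plus the class's median, allowance 0.2 kcal/mol: in eight of ten cases or more a counted step stayed within the allowance. If nothing is added, this step's barrier at B3LYP-D3(BJ)/def2-SVP is 0.8 kcal/mol off the one at ωB97M-V/def2-TZVP; counting the median in, the sum is 2.2 kcal/mol, the distance 0.1 kcal/mol: within the allowance. This step is one of the 54 steps counted.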